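`CS[CH:1]=[C:5]=O.COC(=O)OC[CH:8]=[O:9]`

A methylthio group sits on C1 of the ketene and a methylene group sits on C8 of the aldehyde in the reaction as drawn: `CS[CH:1]=[C:5]=O.COC(=O)OC[CH:8]=[O:9]>>COC(=O)OC[C@@H:8]1[C@@H:1](SC)[C:5](=O)[O:9]1`. As drawn, from left to right, this step is a [2+2] cycloaddition of a ketene with a carbonyl compound to a beta-lactone. In the ketene, C1 carries one hydrogen and the sulfur of the methylthio group, and a double bond joins it to C5. C5 carries no hydrogen, and its second double bond goes to the unlabelled ketene oxygen. In the aldehyde, C8 carries one hydrogen and a double bond joins it to O9. The methylene group on C8 is bonded to an oxygen of a methyl carbonate, and that oxygen and the methylene carbon lie between C8 and the carbonate carbon. None of the bonds of the carbonate group changes in this step, and neither do the bonds to sulfur. Two bonds form. C1-C8 joins the sulfur-bearing ketene carbon to the aldehyde carbon, and C5-O9 joins the carbonyl carbon of the ketene to the aldehyde oxygen. C1-C5 drops to a single bond, and C8-O9 drops to a single bond. New in the product is a four-membered ring of C1, C5, O9 and C8, in which C5 keeps its carbonyl oxygen, C1 bears the hydrogen and the methylthio group, and C8 bears the hydrogen and the methylene group with its carbonate. C1 and C8 are drawn as stereocentres, each with a defined configuration. On geometries from B3LYP-D3(BJ)/def2-SVP throughout: electronic energies in the gas phase, with barriers from the separated molecules. This step's barrier reads 23.1 kcal/mol at M06-2X/def2-TZVP and 22.6 kcal/mol at ωB97M-V/def2-TZVP, a move by -0.5 kcal/mol. For that change the class's median is -0.9 kcal/mol over 357 steps computed alike; eight of ten lie between -1.3 kcal/mol and 0.0 kcal/mol; this step lies inside that span. For a next step of this class computed alike: add the class's median to the barrier at M06-2X/def2-TZVP and allow for 0.9 kcal/mol: so near the sum came to the barrier at ωB97M-V/def2-TZVP in eight of ten or more of these steps. On this step itself 23.1 kcal/mol with the median added gives 22.2 kcal/mol, 0.4 kcal/mol from the 22.6 kcal/mol at ωB97M-V/def2-TZVP: within that allowance.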